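What can be read off the drawings before any energy is asked for? In `Fc1ccc([C:2]#[N+:9][O-:5])cc1` the carbon C2 carries a fluorophenyl ring and is triply bonded to N9, which bears a formal positive charge and holds the negatively charged O5. In `COC(=O)[C:8]#[C:6]C(F)(F)F` the triple bond C8-C6 has a methyl ester group on C8 and a trifluoromethyl group on C6. The product `COC(=O)[c:8]1[c:2](-c2ccc(F)cc2)[n:9][o:5][c:6]1C(F)(F)F` contains a five-membered ring made of C8, C2, N9, O5 and C6. Two new bonds are needed for that: C2-C8 forms, and O5-C6 forms. The aryl-bearing carbon thus ends up next to the ester-bearing carbon, and the oxygen next to the carbon with the trifluoromethyl group. At the saddle point the reacting atoms form a ring of five atoms.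

How high is the barrier, and how does the answer depend on the level that is asked? A convention has to be fixed beforehand: the level is B3LYP-D3(BJ)/def2-SVP in the gas phase and the energies are given in electronic energy, unless something else is named; a barrier is counted from the separated molecules. The saddle point and the minima on both sides were optimised at that level, and every other level is a single point on those structures.

What does each change of level do to the barrier? Keeping the basis set of the geometry's own level, in electronic energy in the gas phase, the change from B3LYP-D3(BJ)/def2-SVP to PBE0-D3(BJ)/def2-SVP//B3LYP-D3(BJ)/def2-SVP moves the barrier, counted from the separated molecules, by 0.2 kcal/mol, which counts as about the same. For the next level, in electronic energy in the gas phase, the change from B3LYP-D3(BJ)/def2-SVP to M06-2X/6-311+G(d,p)//B3LYP-D3(BJ)/def2-SVP raises the barrier, counted from the separated molecules, by 4.1 kcal/mol. With that same basis set but another name in front, in electronic energy in the gas phase, the change from B3LYP-D3(BJ)/def2-SVP to ωB97X-D/6-311+G(d,p)//B3LYP-D3(BJ)/def2-SVP raises the barrier, counted from the separated molecules, by 4.9 kcal/mol. Then, in electronic energy in the gas phase, the change from B3LYP-D3(BJ)/def2-SVP to ωB97X-D/def2-TZVP//B3LYP-D3(BJ)/def2-SVP raises the barrier, counted from the separated molecules, by 7.1 kcal/mol. Finally, in electronic energy in the gas phase, the change from B3LYP-D3(BJ)/def2-SVP to ωB97M-V/def2-TZVP//B3LYP-D3(BJ)/def2-SVP raises the barrier, counted from the separated molecules, by 3.2 kcal/mol.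

Which barriers stand behind these shifts? The starting value is a barrier in electronic energy above the separated molecules at B3LYP-D3(BJ)/def2-SVP in the gas phase that comes to 3.5 kcal/mol. The single point that keeps the basis set yields a barrier in electronic energy above the separated molecules at PBE0-D3(BJ)/def2-SVP//B3LYP-D3(BJ)/def2-SVP in the gas phase that comes to 3.8 kcal/mol. Next comes a barrier in electronic energy above the separated molecules at M06-2X/6-311+G(d,p)//B3LYP-D3(BJ)/def2-SVP in the gas phase that comes to 7.7 kcal/mol. The fourth entry is a barrier in electronic energy above the separated molecules at ωB97X-D/6-311+G(d,p)//B3LYP-D3(BJ)/def2-SVP in the gas phase that comes to 8.5 kcal/mol. After it stands a barrier in electronic energy above the separated molecules at ωB97X-D/def2-TZVP//B3LYP-D3(BJ)/def2-SVP in the gas phase that comes to 10.6 kcal/mol. The series closes with a barrier in electronic energy above the separated molecules at ωB97M-V/def2-TZVP//B3LYP-D3(BJ)/def2-SVP in the gas phase that comes to 6.7 kcal/mol.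

And what does the ring closure release, level by level? The geometry's own level has a -84.5 kcal/mol reaction energy in electronic energy between the separate, relaxed molecules of the two sides at B3LYP-D3(BJ)/def2-SVP in the gas phase. In the same order as above, the calculation finds a -92.1 kcal/mol reaction energy in electronic energy between the separate, relaxed molecules of the two sides at PBE0-D3(BJ)/def2-SVP//B3LYP-D3(BJ)/def2-SVP in the gas phase. Then there is a -85.1 kcal/mol reaction energy in electronic energy between the separate, relaxed molecules of the two sides at M06-2X/6-311+G(d,p)//B3LYP-D3(BJ)/def2-SVP in the gas phase. The two single points that share a name give a -84.3 kcal/mol reaction energy in electronic energy between the separate, relaxed molecules of the two sides at ωB97X-D/6-311+G(d,p)//B3LYP-D3(BJ)/def2-SVP in the gas phase and a -82.7 kcal/mol reaction energy in electronic energy between the separate, relaxed molecules of the two sides at ωB97X-D/def2-TZVP//B3LYP-D3(BJ)/def2-SVP in the gas phase. The remaining value is a -87.6 kcal/mol reaction energy in electronic energy between the separate, relaxed molecules of the two sides at ωB97M-V/def2-TZVP//B3LYP-D3(BJ)/def2-SVP in the gas phase.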